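Start with the groups around the reacting atoms, straight off the drawing: `COC(OC)[C:1](=[O:8])[CH2:3][Si:4](C)(C)C>>COC(OC)[C:1]([O:8][Si:4](C)(C)C)=[CH2:3]`. Left of the arrow, C1 is a carbonyl carbon, double-bonded to O8. C1 has two carbon neighbours. One is the carbon bearing the two methoxy groups and a single hydrogen; the other is the methylene carbon C3. C3 carries two hydrogens and Si4, and Si4 carries three methyl groups. Read along the chain: Si4, C3, C1, O8. That is four atoms in a row, and as drawn the silicon and the oxygen at its two ends share no bond.

Now right of the arrow. O8 holds Si4 and C1, with a single bond to each. C1 is double-bonded to C3, and C3 is now a methylene end with its two hydrogens and nothing else. The silicon has changed partner: carbon on the left, oxygen on the right. Its three methyl groups come along unchanged, and silicon has four bonds on both sides. The carbon with the two methoxy groups keeps all its bonds as well. Nothing enters and nothing leaves: the product is an isomer of the reactant, a silyl enol ether in place of a ketone.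

The bookkeeping is short. One bond forms, Si4-O8, and one breaks, Si4-C3. The two others in the chain change order: C3-C1 rises to a double bond and C1-O8 drops to a single bond. All four changes belong to the same step. How high is the saddle point between these two structures?

Each number in a solvent rests on single points at the gas-phase geometries, in electronic energy at B3LYP-D3(BJ)/def2-SVP, and is set against the gas phase; the barrier is counted from the minimum at the reactant end of the path; up to 0.5 kcal/mol counts as about the same. In the calculation, the shift of Si4 from C3 to O8 comes with a barrier of 36.6 kcal/mol in the gas phase. The conductor-like model raises the barrier by 1.2 kcal/mol in acetonitrile and raises it by 0.6 kcal/mol in toluene. SMD raises the barrier by 1.2 kcal/mol in acetonitrile and raises it by 0.8 kcal/mol in toluene. Which of the two continuum models is used, the conductor-like one or SMD, moves the barrier by no more than 0.5 kcal/mol for either solvent. Charges are IAO charges. As drawn, the labelled atoms are the carbonyl carbon C1, the methylene carbon C3, the silicon Si4 and the carbonyl oxygen O8; at them Si4-O8 forms, Si4-C3 breaks, C3-C1 rises to a double bond and C1-O8 drops to a single bond. At the transition state the labelled atoms bear about as much charge, signs aside, as at the reactant end of the path. In every 100 steps computed alike whose labelled atoms bear about as much charge, signs aside, at the transition state, acetonitrile in the conductor-like model lowers the barrier in 46, raises it in 18 and leaves it about the same in 36: this step belongs to the 18 with the higher barrier; in SMD acetonitrile raises this step's barrier.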